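Notes to self, starting at the reactant end of the path, where every bond is still as drawn. The two molecules are `C[C:6](=[O:5])/[C:8](N)=[C:9](/C)O` and `[H][H]`, and the product is `C/[C:6]([OH:5])=[C:8](\N)[CH:9](C)O`.

What the drawings say. C6 carries a methyl group and the carbonyl oxygen O5. C6 is joined to C8, which bears the amino group. C8 is double-bonded to C9, which bears a methyl group and a hydroxyl group. In the product, O5 holds Ha and C9 holds Hb. Two bonds form: O5-Ha forms and C9-Hb forms. One bond breaks: Ha-Hb breaks. Inside the chain the drawing shifts as well. C6-O5 drops to a single bond, C8-C6 rises to a double bond, and C9-C8 drops to a single bond. Going round through Ha, Hb, C9, C8, C6 and O5, the reacting atoms form a ring of six atoms at the transition state. So the dihydrogen molecule is added across the two ends of the chain from O5 to C9, and the double bond moves to the middle.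

Questions to carry along the path. Where in the stretch of bond changes does the transition state lie? How high is the barrier? How do the changes at O5-Ha and Ha-Hb stand at the top? Does the path have one stage or several?

Conventions, once: by bond order is meant the Wiberg bond order in the IAO basis, by charge the IAO charge. Also, energies are given in electronic energy at B3LYP-D3(BJ)/def2-SVP in the gas phase, unless something else is named, and a barrier is counted from the complex of the two partners.

Start partway up the climb and look at the two hydrogen atoms: how long is their own bond, and what are their distances to O5 and C9? In the calculation, 52% into the stretch of the path in which the bonds change, the electronic energy at B3LYP-D3(BJ)/def2-SVP in the gas phase stands at 29.7 kcal/mol above the complex of the two partners; C9-Hb is 1.80 Å long (bond order 0.18), O5-Ha is 1.43 Å long (0.25), Ha-Hb is 0.87 Å long (0.65).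

Next thing to locate is the top itself. Along this path the transition state comes at 62% of the stretch of the path in which the bonds change, and judged by how far the bond changes have come, the transition state is central. The height of the climb comes out as a 31.1 kcal/mol barrier in electronic energy above the complex of the two partners at B3LYP-D3(BJ)/def2-SVP in the gas phase. The single-point energy on the same geometry yields a 35.3 kcal/mol barrier in electronic energy above the complex of the two partners at ωB97M-V/def2-TZVP//B3LYP-D3(BJ)/def2-SVP in the gas phase.

Now the question about the hydrogen that goes to oxygen. As for the bond it leaves and the bond it makes, Ha-Hb and O5-Ha are about equally far along at the transition state. The midpoints of the individual bonds are worth writing down for later: O5-Ha is half changed at 63% of the stretch of the path in which the bonds change, and Ha-Hb is half changed at 63% of that stretch. For the bond to carbon, C9-Hb is half changed at 73% of that stretch.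

On the number of stages, the path has a single stage.

Finally, go to the product end of the stretch and look at the same three distances again, this time asking what is left between Ha and Hb and how the bonds to O5 and C9 stand. The computed path shows that 98% into the stretch of the path in which the bonds change, the electronic energy at B3LYP-D3(BJ)/def2-SVP in the gas phase stands at 6.7 kcal/mol above the complex of the two partners; C9-Hb is 1.31 Å long (bond order 0.79), O5-Ha is 0.99 Å long (0.78), Ha-Hb is 1.40 Å long (0.07).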